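How high is the barrier of this step, and how far does that number differ from one level of theory to another?

Let us start with the two molecules and see what sits on the reacting atoms. One is `C=C/C=C/[c:7]1o[cH:6][cH:8][cH:5]1`, a five-membered ring with one oxygen. C7 stands next to that oxygen and carries an open chain of four carbons with two double bonds. C6 stands on the other side of the oxygen and carries a hydrogen. The other molecule is `O=C1C=C(Br)C(=O)[CH:3]=[CH:1]1`, a six-membered ring with two carbonyl groups and a bromine atom. C3 and C1 each carry a hydrogen and are joined by a ring double bond. C3 is bonded to the carbonyl carbon next to the bromine-bearing carbon, and C1 is bonded to the other carbonyl carbon.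

Written out in full, the step is `C=C/C=C/[c:7]1o[cH:6][cH:8][cH:5]1.O=C1C=C(Br)C(=O)[CH:3]=[CH:1]1>>C=C/C=C/[C@@:7]12O[C@@H:6]([CH:8]=[CH:5]1)[C@H:1]1C(=O)C=C(Br)C(=O)[C@@H:3]21`. The step drawn here, read from left to right, is a Diels-Alder reaction. Reading the two sides, C7-C3 forms and C6-C1 forms. C3-C1 drops to a single bond, C7-C5 drops to a single bond, C8-C6 drops to a single bond, and C5-C8 rises to a double bond. The saddle point and the minima on both sides were optimised at B3LYP-D3(BJ)/def2-SVP, and every other level here is a single point on those geometries. At the saddle point the reacting atoms form a ring of six atoms, in the endo shape.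

So two questions are open. What barrier does each level give for this one saddle point? And how far does each number lie from the one at the geometry's own level?

The level is B3LYP-D3(BJ)/def2-SVP in the gas phase, the energies are given in electronic energy and a barrier is counted from the separated molecules, unless something else is named. On that footing the calculation arrives at a barrier that comes to 9.7 kcal/mol in electronic energy above the separated molecules at B3LYP-D3(BJ)/def2-SVP in the gas phase. On those same geometries, the next level brings a barrier that comes to 8.3 kcal/mol in electronic energy above the separated molecules at B3LYP-D3(BJ)/6-31G(d)//B3LYP-D3(BJ)/def2-SVP in the gas phase. With that same basis set, another functional brings a barrier that comes to 10.7 kcal/mol in electronic energy above the separated molecules at M06-2X/6-31G(d)//B3LYP-D3(BJ)/def2-SVP in the gas phase. Two further levels form a pair on those geometries, one basis set after the other, and the first of them returns a barrier that comes to 5.2 kcal/mol in electronic energy above the separated molecules at PBE0-D3(BJ)/def2-SVP//B3LYP-D3(BJ)/def2-SVP in the gas phase. Its partner returns a barrier that comes to 8.2 kcal/mol in electronic energy above the separated molecules at PBE0-D3(BJ)/def2-TZVP//B3LYP-D3(BJ)/def2-SVP in the gas phase. The remaining level on these geometries yields a barrier that comes to 12.5 kcal/mol in electronic energy above the separated molecules at ωB97M-V/def2-TZVP//B3LYP-D3(BJ)/def2-SVP in the gas phase.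

Now leave the saddle point and look at the two ends of the step. Where does the product stand against the separate molecules? The optimised minima carry a reaction energy of -1.7 kcal/mol in electronic energy between the separate, relaxed molecules of the two sides at B3LYP-D3(BJ)/def2-SVP in the gas phase. On the same geometries, the next level has a reaction energy of -2.8 kcal/mol in electronic energy between the separate, relaxed molecules of the two sides at B3LYP-D3(BJ)/6-31G(d)//B3LYP-D3(BJ)/def2-SVP in the gas phase, and its neighbour has a reaction energy of -8.5 kcal/mol in electronic energy between the separate, relaxed molecules of the two sides at M06-2X/6-31G(d)//B3LYP-D3(BJ)/def2-SVP in the gas phase. The pair from before comes with a reaction energy of -11.1 kcal/mol in electronic energy between the separate, relaxed molecules of the two sides at PBE0-D3(BJ)/def2-SVP//B3LYP-D3(BJ)/def2-SVP in the gas phase and a reaction energy of -6.8 kcal/mol in electronic energy between the separate, relaxed molecules of the two sides at PBE0-D3(BJ)/def2-TZVP//B3LYP-D3(BJ)/def2-SVP in the gas phase. The remaining level closes the row with a reaction energy of -9.2 kcal/mol in electronic energy between the separate, relaxed molecules of the two sides at ωB97M-V/def2-TZVP//B3LYP-D3(BJ)/def2-SVP in the gas phase.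

That leaves your second question, so let us return to the barrier and take the levels in the same order. Going from B3LYP-D3(BJ)/def2-SVP to B3LYP-D3(BJ)/6-31G(d)//B3LYP-D3(BJ)/def2-SVP, in electronic energy in the gas phase, lowers the barrier, counted from the separated molecules, by 1.4 kcal/mol. For the pair, going from B3LYP-D3(BJ)/def2-SVP to PBE0-D3(BJ)/def2-SVP//B3LYP-D3(BJ)/def2-SVP, in electronic energy in the gas phase, lowers the barrier, counted from the separated molecules, by 4.5 kcal/mol. Its partner stands beside it: going from B3LYP-D3(BJ)/def2-SVP to PBE0-D3(BJ)/def2-TZVP//B3LYP-D3(BJ)/def2-SVP, in electronic energy in the gas phase, lowers the barrier, counted from the separated molecules, by 1.5 kcal/mol. Finally, going from B3LYP-D3(BJ)/def2-SVP to ωB97M-V/def2-TZVP//B3LYP-D3(BJ)/def2-SVP, in electronic energy in the gas phase, raises the barrier, counted from the separated molecules, by 2.8 kcal/mol.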